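`O=[C:8]1[CH2:5][CH:6]=[C:4](C2CC2)[C@@H:9](c2ccccc2)[O:3]1`

Each reactant carries a phenyl group on C9, the ring carbon that also holds the oxygen O3, and a varying group on C4, its neighbour in the ring. C8 is the carbonyl carbon, bonded to O3 and to the methylene carbon C5. C5 is joined to C6, and C6 is double-bonded to C4. The lactone ring as drawn has six atoms.

For the cyclopropyl member the whole change is `O=[C:8]1[CH2:5][CH:6]=[C:4](C2CC2)[C@@H:9](c2ccccc2)[O:3]1>>O=[C:8]=[O:3].c1ccc(/[CH:9]=[C:4](/C2CC2)[CH:6]=[CH2:5])cc1`. C5-C8 breaks, C9-O3 breaks, and carbon dioxide leaves. C5-C6 rises to a double bond, C4-C9 rises to a double bond, O3-C8 rises to a double bond, and C6-C4 drops to a single bond. The same six bonds change in every member, and what remains is a diene with the phenyl group on one end of its chain.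

What differs is the group on C4. That carbon belongs to neither breaking bond; it is joined to C9, the carbon that gives up O3, and to C6. The members can be grouped by the atom bound to C4: chlorine in the chloro member, fluorine in the fluoro member, carbon in the other four. Among those four, the ethyl group is an open chain, the cyclopropyl group a ring of three carbons, and the trifluoromethyl group a carbon bearing three fluorines. The oxazol-2-yl group is a five-membered ring, attached through the carbon that lies between its oxygen and its nitrogen.

How high is the barrier, and how far does it shift with the group on C4? Unless something else is named, an energy here is an electronic energy at ωB97M-V/def2-TZVP on geometries from B3LYP-D3(BJ)/def2-SVP in the gas phase, and a barrier is counted from the reactant at its lowest located minimum. Side by side, the barrier in electronic energy above the reactant at its lowest located minimum at ωB97M-V/def2-TZVP//B3LYP-D3(BJ)/def2-SVP in the gas phase for the cyclopropyl member, 48.2 kcal/mol, and that for the chloro member, 47.5 kcal/mol, are about the same. For the two members that carry fluorine, the barrier in electronic energy above the reactant at its lowest located minimum at ωB97M-V/def2-TZVP//B3LYP-D3(BJ)/def2-SVP in the gas phase for the fluoro member, 47.8 kcal/mol, is higher than that for the trifluoromethyl member, 46.3 kcal/mol. In the remaining pair, the barrier in electronic energy above the reactant at its lowest located minimum at ωB97M-V/def2-TZVP//B3LYP-D3(BJ)/def2-SVP in the gas phase for the oxazol-2-yl member, 46.9 kcal/mol, and that for the ethyl member, 46.7 kcal/mol, are about the same. Across the group the calculation spans a range of 1.9 kcal/mol between the lowest and the highest value of the barrier in electronic energy above the reactant at its lowest located minimum at ωB97M-V/def2-TZVP//B3LYP-D3(BJ)/def2-SVP in the gas phase in the series.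

For the two breaking bonds, C5-C8 and C9-O3, the bond orders are of Wiberg's kind, in the IAO basis, at B3LYP-D3(BJ)/def2-SVP. Where on the path does the saddle point lie, and which of the two bonds has come further there? The transition state is central in all six members. At the transition state of the cyclopropyl member, C5-C8 is less advanced than C9-O3. In numbers, C5-C8 stands at 37% of its change in bond order at the transition state of the cyclopropyl member, while C9-O3 stands at 76% of its change in bond order.

How does this stand in the two members with fluorine? C5-C8 stands at 34% of its change in bond order at the transition state of the fluoro member, while C9-O3 stands at 74% of its change in bond order. C5-C8 stands at 41% of its change in bond order at the transition state of the trifluoromethyl member, while C9-O3 stands at 74% of its change in bond order. The optimised transition states of these two show a C5-C8 distance of 1.75 Å at the transition state of the fluoro member and a C5-C8 distance of 1.82 Å at the transition state of the trifluoromethyl member.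

Now the reaction energies. In rising order of the reaction energy in electronic energy between the separate, relaxed molecules of the two sides at ωB97M-V/def2-TZVP//B3LYP-D3(BJ)/def2-SVP in the gas phase: the fluoro member, -1.0 kcal/mol; the chloro member, 0.8 kcal/mol; the trifluoromethyl member, 2.0 kcal/mol; the ethyl member, 3.1 kcal/mol, and the cyclopropyl member, 3.8 kcal/mol, about the same; the oxazol-2-yl member, 5.0 kcal/mol. Does the reaction energy go along with the barrier here? Among the six members, in four of the five pairs that differ in both, the lower barrier in electronic energy above the reactant at its lowest located minimum at ωB97M-V/def2-TZVP//B3LYP-D3(BJ)/def2-SVP in the gas phase goes with the higher reaction energy between the separate, relaxed molecules of the two sides, in the other one with the lower; in one further pair the barrier differs though the reaction energy does not.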